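Notes to self on one step, kept so I can check my own instincts later.

What the forecaster could see: the drawn structures, the bonds that change, the level, the medium and what was asked. What it could not see: any number from the calculation. The reaction as drawn is `N#Cc1ccc([S@:8]([CH2:7][CH:6]=[CH2:3])=[O:4])cc1>>N#Cc1ccc([S:8][O:4][CH2:3][CH:6]=[CH2:7])cc1`.

Reading the left side, S8 carries O4, the aryl ring and the allyl chain. That chain runs from C7 through C6 to C3, with the double bond at the C3 end. The ring bears the cyano group para to sulfur, and the drawing leaves that ring untouched. On the right side, O4 stands between S8 and C3, and the double bond lies at the C7 end. So C3-O4 forms and C7-S8 breaks. C6-C7 rises to a double bond, C3-C6 drops to a single bond, and S8-O4 drops to a single bond. Counting S8, O4, C3, C6 and C7 gives the ring of five atoms that the reacting atoms form at the transition state.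

The step drawn here, read from left to right, is a [2,3]-sigmatropic rearrangement of an allylic sulfoxide or selenoxide (the Mislow-Evans type).

The forecaster reasoned that the sulfoxide oxygen would be nucleophilic. The forecaster argued that the bond from sulfur to the allylic carbon would be weak and polarizable. The forecaster thought that the cyano group would pull electron density from sulfur and that this would slightly reduce the nucleophilicity of the oxygen. The net effect of that group on the barrier was expected to be small. The forecaster inferred a figure for the barrier in electronic energy from those points. The forecaster pictured the forming carbon-oxygen bond as long at the transition state, because the oxygen lone pair would approach the alkene terminus loosely. The forecaster expected the breaking carbon-sulfur bond to stretch moderately compared with the slack in the forming bond. The two bonds should be roughly equally advanced. The forecaster concluded that the transition state would be central.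

Now the calculation, starting with the convention for every energy below: barriers are counted from the reactant at its lowest located minimum; unless something else is named they are given in electronic energy, in the gas phase, at ωB97M-V/def2-TZVP//B3LYP-D3(BJ)/def2-SVP. Across the whole step there is a reaction energy of -1.1 kcal/mol in electronic energy between the separate, relaxed molecules of the two sides at ωB97M-V/def2-TZVP//B3LYP-D3(BJ)/def2-SVP in the gas phase.

How high is the climb from the sulfoxide to the saddle point? The calculation puts it at a 23.0 kcal/mol barrier in electronic energy above the reactant at its lowest located minimum at ωB97M-V/def2-TZVP//B3LYP-D3(BJ)/def2-SVP in the gas phase. The blind forecast of 22.0 kcal/mol for the barrier in electronic energy above the reactant at its lowest located minimum at ωB97M-V/def2-TZVP//B3LYP-D3(BJ)/def2-SVP in the gas phase came out 1.0 kcal/mol too low, which counts as a hit.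

What kind of point is it? The optimised structure has a single imaginary frequency of 249i cm-1. The next question is how that mode divides between the two bonds. C3-O4 makes up 69% of the stretching of the two forming and breaking bonds in the imaginary mode, and C7-S8 makes up 31% of the stretching of the two forming and breaking bonds in the imaginary mode.

Next, the geometry, taking the forming bond on its own. The path ends with C3-O4 measuring 1.45 Å at the product end of the path. The saddle point has C3-O4 measuring 2.14 Å at the transition state. The forecast of 2.05 Å for C3-O4 came out 0.09 Å too short, which counts as a hit.

Now the breaking bond. The path starts from C7-S8 measuring 1.90 Å at the reactant end of the path. The saddle point has C7-S8 measuring 2.48 Å at the transition state. The forecast of 2.40 Å for C7-S8 came out 0.08 Å too short, which counts as a hit.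

For what comes next, by bond order is meant the Wiberg bond order in the IAO basis, by charge the IAO charge, at B3LYP-D3(BJ)/def2-SVP. The saddle point carries C3-O4 with a bond order of 0.32 at the transition state and C7-S8 with a bond order of 0.33. Along the allyl chain it carries C6-C7 with a bond order of 1.46 and C3-C6 with a bond order of 1.50. The link between sulfur and oxygen stands as S8-O4 with a bond order of 1.18.

What about the charges on the atoms at the ends of the changing bonds? Sulfur carries 1.04 e on S8 at the reactant end of the path and 0.72 e on S8 at the transition state. Oxygen carries -0.85 e on O4 at the reactant end of the path and -0.70 e on O4 at the transition state. One carbon end has -0.26 e on C3 at the reactant end of the path and -0.17 e on C3 at the transition state. The other has -0.37 e on C7 at the reactant end of the path and -0.27 e on C7 at the transition state.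

Last question: what does the whole path look like? Along the path the bonds change in one stage. As for the timing, along the path C7-S8 changes before C3-O4. C3-O4 has made 32% of its change in bond order at the transition state, and C7-S8 has made 58% of its change in bond order. C7-S8 is further along than C3-O4 at the transition state. The blind forecast that the two bonds would be roughly equally advanced underestimated that lead. The two forming and breaking bonds have made 45% of their change in bond order on average at the transition state. On the look of the saddle point as a whole: the blind forecast that the transition state would be central holds: this is a central transition state. By experiment, the equilibrium between an allylic sulfoxide and its sulfenate usually lies on the side of the sulfoxide.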